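`CC(=O)[N-:1][N+:6](C)=[CH2:4].Fc1ccccc1[C:2]#[CH:3]`

Two bonds have to be made in this step, C4-C3 and N1-C2, and you can read both off the reaction as drawn: `CC(=O)[N-:1][N+:6](C)=[CH2:4].Fc1ccccc1[C:2]#[CH:3]>>CC(=O)[N:1]1[N:6](C)[CH2:4][CH:3]=[C:2]1c1ccccc1F`. As drawn, from left to right, this step is a 1,3-dipolar cycloaddition of an azomethine imine to an alkyne. What do you see in the azomethine imine `[CH2:4]=[N+:6](C)[N-:1]C(C)=O`? N1 carries the acetyl group and a formal negative charge, N6 carries the methyl group and a formal positive charge, and C4 is a methylene end joined to N6 by a double bond. And in the alkyne `[CH:3]#[C:2]c1ccccc1F`? C2 bears the fluorophenyl ring, C3 bears the hydrogen, and a triple bond joins the two.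

Which end meets which? C4 ends up bonded to C3, and N1 ends up bonded to C2. Is anything broken outright? Nothing is: C4-N6 drops to a single bond, and C3-C2 is left as a double bond. Now follow the atoms round in the product `CC(=O)[N:1]1[C:2](c2ccccc2F)=[CH:3][CH2:4][N:6]1C`: N1 is joined to N6, N6 to C4, C4 to C3, C3 to C2, and C2 back to N1. Count round the drawing and you have a five-membered ring. Both formal charges have gone. The acetyl group stays on N1, the methyl group stays on N6, and the fluorophenyl ring stays on C2. Hold on to these labels, because you will need them all the way along.

Now you walk the path from the reactant end, and two conventions come with you. Unless the sentence names something else, read every energy as electronic energy at B3LYP-D3(BJ)/def2-SVP in the gas phase and every barrier as measured from the complex of the two partners. By bond order is meant the Wiberg bond order in the IAO basis, by charge the IAO charge. The path runs in one stage.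

Keep your eye on C4-C3 and N1-C2, the two distances to watch: once 20% of the stretch of the path in which the bonds change lies behind, the electronic energy at B3LYP-D3(BJ)/def2-SVP in the gas phase has come to 11.0 kcal/mol above the complex of the two partners; C4-C3 measures 2.07 Å (bond order 0.40), N1-C2 measures 2.67 Å (0.13).

Where does the transition state lie? 20% of the stretch of the path in which the bonds change lies before the transition state. How far have the bond changes come there? Judged by how far the bond changes have come at the transition state, 25% on average (under 40% early, over 60% late), the transition state is early; the per cent of the stretch says where it lies on the way, which is another measure. How high does it stand? The climb comes out as an 11.0 kcal/mol barrier at B3LYP-D3(BJ)/def2-SVP in the gas phase, in electronic energy, above the complex of the two partners. Beside it stands a 15.4 kcal/mol barrier at ωB97M-V/def2-TZVP//B3LYP-D3(BJ)/def2-SVP in the gas phase, in electronic energy, above the complex of the two partners.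

Do the two new bonds change together or one after the other? Along the path N1-C2 lags behind C4-C3. For each bond on its own, C4-C3 reaches half of its change at 25% of the stretch of the path in which the bonds change, and N1-C2 reaches half of its change at 57% of that stretch.

Now look again at N1 and C2, and at C4 and C3: once 98% of the stretch of the path in which the bonds change lies behind, the electronic energy at B3LYP-D3(BJ)/def2-SVP in the gas phase has come to 36.7 kcal/mol below the complex of the two partners; C4-C3 measures 1.52 Å (bond order 1.01), N1-C2 measures 1.47 Å (0.96).

From the point at 98% of that stretch the energy has 14.0 kcal/mol yet to fall to the minimum at the product end of the path. The calculation gives a -50.7 kcal/mol reaction energy at B3LYP-D3(BJ)/def2-SVP in the gas phase, in electronic energy, between the minima at the two ends of the path.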